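`O=[C:9]1[NH:2][CH:7](O)[CH2:4]1`

What becomes of the bonds C7-C4, N2-C9, C4-C9 and C7-N2 in `O=[C:9]1[NH:2][CH:7](O)[CH2:4]1>>[H]/[N:2]=[CH:7]/O.O=[C:9]=[CH2:4]`? In this step, as in every member of its class, a carbon-carbon bond breaks, a carbon-nitrogen bond breaks, a carbon-carbon single bond becomes a double bond and a carbon-nitrogen single bond becomes a double bond; the members are steps that start from one molecule, all from two public data sets and recomputed here. In the steps of one class the same bonds change and the same ones share an atom; the members have at most 9 non-hydrogen atoms.

What is the starting molecule? It is a four-membered lactam whose ring runs from C9 to N2, on to C7 and C4, and back to C9. All four ring atoms are reacting atoms. C9 is the carbonyl carbon of the amide and is bonded to N2 and C4. N2 bears one hydrogen. C7 bears a hydroxyl group and one hydrogen, which gives this carbon both nitrogen and oxygen as neighbours. C4 is a methylene carbon between C7 and C9.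

Where does the ring come apart? The two bonds that break are C7-C4 and N2-C9. They share no atom and lie on opposite sides of the ring, so the four ring atoms part into two pairs: C4 with C9, and N2 with C7.

What is new in the two products? C4-C9 rises to a double bond in ketene, `O=[C:9]=[CH2:4]`, where C9 now bears two double bonds and C4 is a methylene end. C7-N2 rises to a double bond in formimidic acid, `[H]/[N:2]=[CH:7]/O`, where N2 has C7 as its one heavy neighbour and C7 bears the hydroxyl group. Neither product holds a ring.

B3LYP-D3(BJ)/def2-SVP for energies, geometries and harmonic frequencies alike, an ideal gas at 298.15 K and 1 atm; in this class one molecule passes through the saddle point, and barriers count from the minimum at the reactant end of the path. From electronic to Gibbs free energy a barrier adds three changes: zero-point energy, thermal enthalpy, and entropy times minus the temperature. -2.9 kcal/mol: that is the correction of this step, whose barrier is 54.1 kcal/mol in electronic energy and 51.2 kcal/mol in free energy. Taken alone the entropy term amounts to -0.6 kcal/mol; with one molecule, translation is kept and rotation nearly so, and what changes is vibration. In the 77 steps counted for this class the median correction is -3.5 kcal/mol, four in five from -4.7 kcal/mol to -2.2 kcal/mol; this step's correction lies inside that range. The rule to carry over: electronic barrier less 3.5 kcal/mol gives the barrier in free energy, within 1.3 kcal/mol for at least four in five counted steps. Checked on this step itself: 50.6 kcal/mol from the rule, 51.2 kcal/mol from the calculation, a distance of 0.6 kcal/mol, inside the margin.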